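Notes to self on this substitution. The forecaster saw the structures and which bonds change; every number of the calculation was hidden from it. The step as drawn: `n1[c:1](sc(c1)CN1CCN/C1=C(\SC#N)C#N)[Cl:7].c1cc[n-:4]n1>>c1(CN2/C(NCC2)=C(/SC#N)C#N)cn[c:1](s1)-[n:4]1cccn1.[Cl-:7]`. What happens here is an attack of an anion at an aromatic carbon that carries a halogen. In the substrate, a sulfur and a nitrogen flank C1 in a five-membered ring, and C1 carries Cl7. A methylene group joins that ring to a second five-membered ring, which holds two nitrogens and an exocyclic carbon-carbon double bond. The far carbon of that double bond bears a cyano group and a sulfur with its own cyano group. In the pyrazolide, N4 carries the formal negative charge. C1-N4 forms and C1-Cl7 breaks.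

The forecaster reasoned that C1 would be the most electrophilic carbon of the ring because the adjacent ring nitrogen could take up charge. It thought the ring a poor acceptor all the same, with no nitro-type group on it. The forecaster reasoned that the cyano-bearing unit would help only through field effects, with the methylene group in between. It judged the pyrazolide a delocalized and weakly basic anion whose attack would not be especially easy. The forecaster argued that the anion would bind to the amine hydrogen of the second ring. Some of that binding would have to be given up to reach C1, and that cost should raise the barrier. The forecaster expected the new bond to be largely formed at the transition state because a weak nucleophile would need close approach before the ring took up charge. It expected a moderate stretch of the bond to chlorine as that atom began to carry charge.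

Structures and energies were taken from a neural network potential, OrbMol v2. The scale is gas-phase electronic energy, from the two partners' complex, where nothing else is named. The overall energy change comes first: a reaction energy of -19.6 kcal/mol, from the first minimum to the last, where the products lie together as one complex. The step itself has a 10.8 kcal/mol barrier. The blind guess of 15.0 kcal/mol for the barrier lies 4.2 kcal/mol over the calculated value. The barrier rests on a single starting conformer.

On to the geometry. Bond orders (Wiberg) and charges were taken from GFN2-xTB. In the product C1 and N4 are joined, with C1-N4 measuring 1.40 Å at the path's end. The saddle point has C1-N4 with a bond order of 0.41 at the saddle point and C1-N4 at 1.95 Å at the saddle. The guess of 1.80 Å for C1-N4 is 0.15 Å shorter than the calculated value.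

The bond to chlorine is the other one to ask about. The reactant shows C1-Cl7 of length 1.71 Å at the path's start. The optimised saddle point has C1-Cl7 with a bond order of 0.95 at the transition state and C1-Cl7 at 1.76 Å in the transition structure. The forecast of 2.10 Å for C1-Cl7 is 0.34 Å longer than the calculated value. The potential aims to copy ωB97M-V with def2-TZVPD. To agree with DFT on steps of this kind, the energy of the saddle point was lowered by three tenths of a kcal/mol.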